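How steep is the climb to close a new ring between these two molecules, and where does the step end? The step as drawn is `CC1(C)CC(=O)[N-:4]/[N+:1]1=[CH:7]\C.C[CH:6]=[O:8]>>CC1(C)CC(=O)[N:4]2[N:1]1[C@H:7](C)[C@H:6](C)[O:8]2`. As drawn, from left to right, this step is a 1,3-dipolar cycloaddition of an azomethine imine to a carbonyl group. This way round is one of two ways in which these two partners could add; calculation alone does not settle which way such partners take in an experiment.

Start with what the drawing tells a bench chemist. Partner A is `C/[CH:7]=[N+:1]1\[N-:4]C(=O)CC1(C)C`, which bears N1, N4 and C7, and partner B is `C[CH:6]=[O:8]`, which bears C6 and O8. Partner A carries a five-membered ring. Within it, N1 and N4 are bonded to each other. N4 has the formal minus charge and is bonded to the ring carbonyl carbon. N1 has the formal plus charge and is bonded to the ring carbon with two methyl groups. Outside the ring, C7 carries one methyl group and one hydrogen. In partner B, C6 carries one methyl group and one hydrogen as well. Two bonds form, C7-C6 and N4-O8. C7-N1 drops to a single bond, and so does C6-O8. The product as drawn has a new five-membered ring.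

The bond orders are of Wiberg's kind, in the IAO basis and the charges are IAO charges, at B3LYP-D3(BJ)/def2-SVP. Which new bond has come further at the transition state? The exo transition state shows 1.78 Å for C7-C6 and 2.10 Å for N4-O8 at the transition state. For comparison, the path closes with C7-C6 at 1.57 Å at the product end of the path and N4-O8 at 1.45 Å. Along the path N4-O8 lags behind C7-C6, and the bond order of C7-C6 at the transition state, 0.69, is larger than that of N4-O8, 0.33. In terms of progress, C7-C6 has made 73% of its change in bond order at the transition state, while N4-O8 has made 36% of its change in bond order. Where does that leave the saddle point between the two ends? The transition state is central. Is there an intermediate to look for? The path has a single stage, and the saddle point has a single imaginary frequency of 265i cm-1.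

Which partner gives up electrons on the way there? Partner A has given up 0.30 e of charge at the transition state, and partner B has taken up 0.30 e of charge at the transition state.

Now for the energies: here the level is ωB97X-D/def2-TZVP//B3LYP-D3(BJ)/def2-SVP in the gas phase, energies are told in free energy (low modes after Grimme, 1 atm) and a barrier is measured from the separated molecules, save where something else is named. What does bending each partner into shape cost? The electronic distortion energy of partner A at B3LYP-D3(BJ)/def2-SVP in the gas phase, 32.9 kcal/mol, is larger than that of partner B, 28.5 kcal/mol. Against that stands an electronic interaction energy of -38.0 kcal/mol between the two distorted partners at the transition state at B3LYP-D3(BJ)/def2-SVP in the gas phase.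

So how steep is the climb? The calculation puts it at a barrier of 45.8 kcal/mol in free energy (low modes after Grimme, 1 atm) above the separated molecules at ωB97X-D/def2-TZVP//B3LYP-D3(BJ)/def2-SVP in the gas phase. And the far side of the step? The path closes with a 35.6 kcal/mol reaction energy in free energy (low modes after Grimme, 1 atm) between the separate, relaxed molecules of the two sides at ωB97X-D/def2-TZVP//B3LYP-D3(BJ)/def2-SVP in the gas phase.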